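Look at `N[c:5]1o[cH:9][c:3](O)[n:4]1` as it is drawn, and ask yourself what sits on the atoms that are about to react. The molecule is a ring of five atoms. C5 carries an amino group and stands between the ring oxygen and N4. C9 carries a hydrogen and stands between that same oxygen and C3, and C3 bears the hydroxyl group. What has to happen to reach `N[C@@:5]12O[C@@H:9]1[C:3](O)=[N:4]2`? A new bond, C5-C9, forms across the ring. The oxygen then bridges two carbons that are bonded to each other, so a ring of three atoms stands fused to a ring of four atoms. In the drawing of the product the remaining double bond lies between C3 and N4.

What would you say of this step with the structures alone in front of you? The forecaster reasoned that the delocalised system of the five-membered ring would be given up entirely. It reasoned that two small rings would have to be paid for on top of that. The amino and hydroxyl groups should, in the forecaster's view, stabilise the reactant and give the step no help. A very costly climb was therefore expected. The forecaster thought that the two carbons would have to come almost to bonding distance for the new bond to return any energy, so the saddle point should lie close to the product. With one bond to make and no intermediate in sight, the path should run as a single continuous change.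

Now walk along the path with me. Two conventions come before anything else: barriers are counted from the minimum at the reactant end of the path; unless something else is named they are given in electronic energy, in the gas phase, at B3LYP-D3(BJ)/def2-SVP, and bond orders are Wiberg bond orders in the IAO basis. Keep your eye on the two carbons beside the oxygen. Where do they stand on the way to the top? In the calculation, at 29% of the stretch of the path in which the bonds change the electronic energy at B3LYP-D3(BJ)/def2-SVP in the gas phase is 76.4 kcal/mol above the minimum at the reactant end of the path, with C5-C9 at 1.77 Å (bond order 0.37). How high is the top itself? The saddle point gives a 76.9 kcal/mol barrier in electronic energy above the minimum at the reactant end of the path at B3LYP-D3(BJ)/def2-SVP in the gas phase. Beside it, on the same geometry, stands a 72.8 kcal/mol barrier in electronic energy above the minimum at the reactant end of the path at ωB97M-V/def2-TZVP//B3LYP-D3(BJ)/def2-SVP in the gas phase. On the height: the blind forecast of 68.0 kcal/mol for the barrier in electronic energy above the minimum at the reactant end of the path at B3LYP-D3(BJ)/def2-SVP in the gas phase was 8.9 kcal/mol too low.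

And where on the path is that top? As for its position, the blind forecast that the transition state would be late does not hold: judged by how far the bond changes have come, the transition state is central.

Go on past the saddle point and look again at the same pair of carbons. There, at 73% of the stretch of the path in which the bonds change the electronic energy at B3LYP-D3(BJ)/def2-SVP in the gas phase is 73.4 kcal/mol above the minimum at the reactant end of the path, with C5-C9 at 1.57 Å (bond order 0.75). One question is left: does the change come in a single sweep? The blind forecast that the path would run in one stage holds: along the path the bonds change in one stage.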